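`c1coc([B:4](c2ccco2)[C@@H:2]2[CH:1]=[CH:6][CH:7]=[CH:9]2)c1`

Exam question: how high is the barrier of the step that comes next, and by how much does that number differ from one level of theory to another?

Boron, labelled B4, carries two furan rings, each joined to it through the ring carbon next to oxygen. Its third bond goes to a ring of five carbon atoms. That carbon is C2, which also bears one hydrogen, and its two ring neighbours are C1 and C9. C1 is drawn double to C6, C9 is drawn double to C7, and C6 and C7 are joined by a single bond. The step, with these labels, is `c1coc([B:4](c2ccco2)[C@@H:2]2[CH:1]=[CH:6][CH:7]=[CH:9]2)c1>>c1coc([B:4](c2ccco2)[C@@H:1]2[CH:6]=[CH:7][CH:9]=[CH:2]2)c1`. Comparing the two sides, B4-C2 breaks and B4-C1 forms, in the same step. C1-C6 drops to a single bond and C7-C9 drops to a single bond, while C2-C9 rises to a double bond and C6-C7 rises to a double bond.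

As drawn, from left to right, this step is a [1,5]-sigmatropic shift of a boryl group around a cyclopentadiene ring. The molecules on the two sides of this step are the same, though atoms have changed places: the step is degenerate.

The saddle point and the minima on both sides were optimised at B3LYP-D3(BJ)/def2-SVP in the gas phase, and every other level here is a single point on those geometries. What does the dispersion term do to the barrier? What happens on going to B3LYP-D3(BJ)/def2-TZVP, and what on going to ωB97X-D/def2-SVP? And how high is the barrier at each level?

In what comes, energies are given in electronic energy at B3LYP-D3(BJ)/def2-SVP in the gas phase, unless something else is named, and a barrier is counted from the reactant at its lowest located minimum. Start with the dispersion term: at B3LYP-D3(BJ)/def2-SVP, in electronic energy, the D3(BJ) dispersion term moves the barrier, counted from the reactant at its lowest located minimum, by 0.6 kcal/mol, which counts as about the same. The change of basis set comes next: in electronic energy in the gas phase, the change from B3LYP-D3(BJ)/def2-SVP to B3LYP-D3(BJ)/def2-TZVP//B3LYP-D3(BJ)/def2-SVP raises the barrier, counted from the reactant at its lowest located minimum, by 1.4 kcal/mol. Then comes the change of functional with the basis set kept: in electronic energy in the gas phase, the change from B3LYP-D3(BJ)/def2-SVP to ωB97X-D/def2-SVP//B3LYP-D3(BJ)/def2-SVP moves the barrier, counted from the reactant at its lowest located minimum, by 0.8 kcal/mol, which counts as about the same.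

Now the heights themselves, level by level in the same order: with the saddle point and the minima on both sides kept as optimised at B3LYP-D3(BJ)/def2-SVP, the barrier in electronic energy above the reactant at its lowest located minimum in the gas phase comes to 10.6 kcal/mol at B3LYP-D3(BJ)/def2-SVP, 11.2 kcal/mol at B3LYP/def2-SVP, 12.0 kcal/mol at B3LYP-D3(BJ)/def2-TZVP and 9.8 kcal/mol at ωB97X-D/def2-SVP.

What remains is the energy between the two sides of the step, taken through the levels in that order once again. The step comes out with a 0.0 kcal/mol reaction energy in electronic energy between the separate, relaxed molecules of the two sides at B3LYP-D3(BJ)/def2-SVP in the gas phase. Next stands a 0.0 kcal/mol reaction energy in electronic energy between the separate, relaxed molecules of the two sides at B3LYP/def2-SVP//B3LYP-D3(BJ)/def2-SVP in the gas phase. The change of basis set brings a 0.0 kcal/mol reaction energy in electronic energy between the separate, relaxed molecules of the two sides at B3LYP-D3(BJ)/def2-TZVP//B3LYP-D3(BJ)/def2-SVP in the gas phase. The change of functional closes the series with a 0.0 kcal/mol reaction energy in electronic energy between the separate, relaxed molecules of the two sides at ωB97X-D/def2-SVP//B3LYP-D3(BJ)/def2-SVP in the gas phase.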